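`COC(=O)[C:1]1=[C:5](c2ccc(Cl)cc2)[C@H:6]2O[C@@H:7]1[CH:4]=[CH:3]2`

C1 carries the ester group and C5 the chlorophenyl ring, and the two sit side by side in the bicycle as drawn: `COC(=O)[C:1]1=[C:5](c2ccc(Cl)cc2)[C@H:6]2O[C@@H:7]1[CH:4]=[CH:3]2>>COC(=O)[C:1]#[C:5]c1ccc(Cl)cc1.o1[cH:6][cH:3][cH:4][cH:7]1`. What else stands next to those carbons? C5 is bonded to the bridgehead C6, C1 to the bridgehead C7, and a single oxygen links C6 to C7. On the other side, C3 and C4 span the same two bridgeheads, drawn with a double bond between them. Each bridgehead bears one hydrogen and nothing else outside the ring bonds. C6-C5 and C7-C1 break, and the right-hand side of the drawing shows the furan ring apart from the chain that holds C1 and C5. As drawn, from left to right, this step is a retro-Diels-Alder loss of an alkyne from a 7-oxanorbornadiene to a furan.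

What should one make of this before any calculation? The forecaster reasoned that two carbon-carbon single bonds would be lost and only pi bonding gained. It expected the step to be close to thermoneutral or somewhat uphill in electronic energy. That should place the transition state on the late side. The forecaster expected one continuous stage through a single transition state, with no intermediate. The forecaster reasoned that the ester group on C1 would stabilize negative or radical character at C1 better than the aryl group on C5 could at C5. It expected C7-C1 to lengthen and weaken ahead of C6-C5. The forecaster reasoned that such rings should fragment under moderate heating and that the ester group should lower the demand further. It guessed its barrier from that.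

Now to the calculation. By bond order is meant the Wiberg bond order in the IAO basis, by charge the IAO charge. What follows is electronic energy at B3LYP-D3(BJ)/def2-SVP in the gas phase wherever nothing else is named, with each barrier counted from the minimum at the reactant end of the path.

Do C6-C5 and C7-C1 move one after the other or together? C6-C5 reaches half of its change at 35% of the stretch of the path in which the bonds change; C7-C1 reaches half of its change at 40% of that stretch. The blind forecast that C7-C1 would change before C6-C5 along the path is one that the numbers lean against: they put C6-C5 ahead, though not by enough on every measure for a firm call.

Where on that stretch does the transition state lie? The transition state comes at 45% of the stretch of the path in which the bonds change. And what do C6-C5 and C7-C1 look like there? 45% into the stretch of the path in which the bonds change, the electronic energy at B3LYP-D3(BJ)/def2-SVP in the gas phase stands at 35.6 kcal/mol above the minimum at the reactant end of the path; C6-C5 is 2.32 Å long (bond order 0.31), C7-C1 is 2.10 Å long (0.39). At the transition state C6-C5 is thus the longer and weaker bond, against the guess that C7-C1 would lead. The climb to that point comes out as a barrier of 35.6 kcal/mol in electronic energy above the minimum at the reactant end of the path at B3LYP-D3(BJ)/def2-SVP in the gas phase. Beside it stands a barrier of 41.3 kcal/mol in electronic energy above the minimum at the reactant end of the path at ωB97M-V/def2-TZVP//B3LYP-D3(BJ)/def2-SVP in the gas phase. The blind forecast of 30.0 kcal/mol for the barrier in electronic energy above the minimum at the reactant end of the path at B3LYP-D3(BJ)/def2-SVP in the gas phase was 5.6 kcal/mol too low. Concerning the place of that saddle point, the blind forecast that the transition state would be late holds: judged by how far the bond changes have come, the transition state is late.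

How many stages does the path have? The forecast that the path would run in one stage holds: the path has a single stage.

Past the top, what remains of C6-C5 and C7-C1? 73% into the stretch of the path in which the bonds change, the electronic energy at B3LYP-D3(BJ)/def2-SVP in the gas phase stands at 30.5 kcal/mol above the minimum at the reactant end of the path; C6-C5 is 2.62 Å long (bond order 0.09), C7-C1 is 2.46 Å long (0.11). At 73% of that stretch the path is not yet at its end: the energy there lies 18.7 kcal/mol above the minimum at the product end of the path. The calculation finds an 11.8 kcal/mol reaction energy in electronic energy between the minima at the two ends of the path at B3LYP-D3(BJ)/def2-SVP in the gas phase.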